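The bonds to be made in `CC[N+:2](=[CH2:1])[O-:6].CCC/[CH:4]=[CH:5]/C>>CCC[C@H:4]1[CH2:1][N:2](CC)[O:6][C@@H:5]1C` are C1-C4 and O6-C5. The same two molecules can also make C1-C5 and O6-C4, as drawn in `CC[N+:2](=[CH2:1])[O-:6].CCC/[CH:4]=[CH:5]/C>>CCC[C@@H:4]1[O:6][N:2](CC)[CH2:1][C@H:5]1C`. On either connection C1-N2 and C4-C5 each drop to a single bond, while N2-O6 is drawn single on both sides.

The dipole `CC[N+:2](=[CH2:1])[O-:6]` has N2 as its middle atom, bearing an ethyl group and a formal positive charge. Its ends are C1, a methylene end, and O6, with a formal negative charge. The alkene `CCC/[CH:4]=[CH:5]/C` has a propyl chain on C4 and a methyl group on C5. Each end of the dipole has to find one end of the alkene, and two pairings exist. With the methyl-bearing carbon C5 at oxygen, the exo path ends in `CCC[C@H:4]1[CH2:1][N:2](CC)[O:6][C@@H:5]1C`; with C5 at carbon, the endo path ends in `CCC[C@@H:4]1[O:6][N:2](CC)[CH2:1][C@H:5]1C`. Either drawn product holds a five-membered ring of N2, O6, C1 and both alkene carbons.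

Each pairing goes by two names, endo and exo, taken with methyl as the reference group. Four paths stand side by side: the exo methyl-bearing carbon at oxygen path, the endo methyl-bearing carbon at carbon path, the exo methyl-bearing carbon at carbon path and the endo methyl-bearing carbon at oxygen path. Three questions stand open. What lengths do the forming bonds have at each transition state? How high is each barrier, and does it go with the pairing or with the name? What reaction energy belongs to each path?

At every transition state the reacting atoms form a ring of five atoms. One optimised structure shows lengths of 2.14 Å for C1-C4 and 2.16 Å for O6-C5 at the transition state of the exo methyl-bearing carbon at oxygen path. Another has lengths of 2.14 Å for C1-C5 and 2.16 Å for O6-C4 at the transition state of the endo methyl-bearing carbon at carbon path. The remaining two show lengths of 2.18 Å for C1-C4 and 2.16 Å for O6-C5 at the transition state of the endo methyl-bearing carbon at oxygen path and lengths of 2.18 Å for C1-C5 and 2.15 Å for O6-C4 at the transition state of the exo methyl-bearing carbon at carbon path. The bond orders are of Wiberg's kind, in the IAO basis and the charges are IAO charges, at B3LYP-D3(BJ)/def2-SVP. How far along the path do these structures stand? The transition state is early in all four paths.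

Now the energies. Unless something else is named, barriers are counted from the separated molecules and given in electronic energy, in the gas phase, at ωB97M-V/def2-TZVP//B3LYP-D3(BJ)/def2-SVP. The four paths span a range of 3.0 kcal/mol between the lowest and the highest value of the barrier in electronic energy above the separated molecules at ωB97M-V/def2-TZVP//B3LYP-D3(BJ)/def2-SVP in the gas phase in the series. In rising order of the barrier in electronic energy above the separated molecules at ωB97M-V/def2-TZVP//B3LYP-D3(BJ)/def2-SVP in the gas phase: the exo methyl-bearing carbon at oxygen path, 13.2 kcal/mol, and the endo methyl-bearing carbon at carbon path, 13.6 kcal/mol, about the same; the endo methyl-bearing carbon at oxygen path, 15.9 kcal/mol, and the exo methyl-bearing carbon at carbon path, 16.2 kcal/mol, about the same.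

The pairs can now be taken one at a time. Holding the name exo and changing the pairing, the barrier in electronic energy above the separated molecules at ωB97M-V/def2-TZVP//B3LYP-D3(BJ)/def2-SVP in the gas phase of the exo methyl-bearing carbon at carbon path lies 3.0 kcal/mol above that of the exo methyl-bearing carbon at oxygen path. Holding the pairing with the methyl-bearing carbon at oxygen and changing the name, the barrier in electronic energy above the separated molecules at ωB97M-V/def2-TZVP//B3LYP-D3(BJ)/def2-SVP in the gas phase of the exo methyl-bearing carbon at oxygen path lies 2.7 kcal/mol below that of the endo methyl-bearing carbon at oxygen path. Changing both the pairing and the name, the barrier in electronic energy above the separated molecules at ωB97M-V/def2-TZVP//B3LYP-D3(BJ)/def2-SVP in the gas phase of the exo methyl-bearing carbon at oxygen path and that of the endo methyl-bearing carbon at carbon path lie 0.4 kcal/mol apart, which counts as about the same. The exo methyl-bearing carbon at oxygen path and the endo methyl-bearing carbon at carbon path lie too close to name a winner.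

What of the products on the two pairings? In rising order of the reaction energy in electronic energy between the separate, relaxed molecules of the two sides at ωB97M-V/def2-TZVP//B3LYP-D3(BJ)/def2-SVP in the gas phase: the endo methyl-bearing carbon at carbon path, -35.0 kcal/mol, and the exo methyl-bearing carbon at carbon path, -35.0 kcal/mol, and the endo methyl-bearing carbon at oxygen path, -34.6 kcal/mol, and the exo methyl-bearing carbon at oxygen path, -34.6 kcal/mol, about the same.

Which carbon of the alkene carries which charge at the transition state? Where O6 meets C5, the alkene carbons show C5 with a charge of -0.07 e at the transition state of the exo methyl-bearing carbon at oxygen path and C4 with a charge of -0.17 e. Where O6 meets C4, the same two atoms show C4 with a charge of -0.07 e at the transition state of the endo methyl-bearing carbon at carbon path and C5 with a charge of -0.16 e.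

One further pair of numbers belongs beside these paths. The calculation also holds a barrier on the exo methyl-bearing carbon at oxygen path of 7.8 kcal/mol in electronic energy above the separated molecules at B3LYP-D3(BJ)/def2-SVP in the gas phase. Beside it stands a barrier on the endo methyl-bearing carbon at carbon path of 8.1 kcal/mol in electronic energy above the separated molecules at B3LYP-D3(BJ)/def2-SVP in the gas phase.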